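What sits on the reacting atoms in `C[C:9](=O)[N:6](C)/[CH:2]=[N:1]/C1CCC1>>C[C:9](=O)[N:1](C1CCC1)/[CH:2]=[N:6]/C`? On the left of the arrow, you find N6 carrying a methyl group and an acetyl group, whose carbonyl carbon is C9, while N1 carries a cyclobutyl group, a four-membered carbon ring joined to N1 through one of its carbons. As drawn, from left to right, this step is a 1,3-shift of an acyl group between the two nitrogens of an amidine.

The two molecules are isomers: they hold the same atoms, joined differently. What links the two nitrogens? C2 does, a carbon bearing one hydrogen and bonded to both nitrogens on each side of the arrow. In the reactant, C2 is double-bonded to N1 and single-bonded to N6. Now, what happens to the acetyl group? Its carbon C9 passes from N6 to N1: C9-N1 forms and C9-N6 breaks. And between the nitrogens? N6-C2 rises to a double bond, and C2-N1 drops to a single bond. In the product, you can read N1 as the nitrogen with three single bonds, to C9, C2 and the cyclobutyl group, and N6 as the nitrogen that bears the methyl group and is double-bonded to C2.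

One level serves throughout, B3LYP-D3(BJ)/def2-SVP, and the energies are electronic; barriers are heights above the reactant at its lowest located minimum; the structures are the gas-phase ones throughout, and a solvent model is laid on them in single-point calculations. The barrier of this step is 40.3 kcal/mol in the gas phase, 38.3 kcal/mol in a conductor-like polarizable continuum model of acetonitrile; that makes a shift of -2.0 kcal/mol. In the class as counted, 86 steps, a median shift of -2.1 kcal/mol is found, and a span of -3.8 kcal/mol to -0.8 kcal/mol for eight of ten; this step, itself counted, lies within that span. With a further step of the class in view, the class's rule gives that step's barrier in the conductor-like model of acetonitrile as the one in the gas phase less 2.1 kcal/mol; the margin that goes with the estimate is 1.7 kcal/mol, the farthest that the span runs from its median; the margin is on the shift alone, not on how true the continuum model is; the margin of this class is larger than half of its median shift (1.7 kcal/mol against 2.1 kcal/mol): in eight of ten counted steps the barrier shifts the same way, by -3.8 kcal/mol at one end and -0.8 kcal/mol at the other. Worked through for this step, 40.3 kcal/mol less 2.1 kcal/mol equals 38.2 kcal/mol, while the conductor-like model of acetonitrile gives 38.3 kcal/mol, and that leaves 0.1 kcal/mol, inside the margin; with nothing taken off the gap would be 2.0 kcal/mol.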